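The forecaster had before it only the drawn structures, the bonds that change, and the method by which the numbers were to be obtained. No energy, no length and no bond order of the calculation was available to it. What the drawings show is a primary amide, `[NH2:2][C:7](=O)[C@H:3]1CO1`, whose carbonyl carbon C7 is attached to C3, a carbon of a three-membered ring that also contains an oxygen. The step, `O=[C:7]([NH2:2])[C@H:3]1CO1>>C1O[CH2:3]1.O=[C:7]=[NH:2]`, splits this molecule in two. The N2-H2 bond breaks, the C7-C3 bond breaks, and the C3-H2 bond forms, so that the three-membered ring leaves intact as `C1[CH2:3]O1` and the rest of the amide leaves as `[NH:2]=[C:7]=O`. The reacting atoms H2, N2, C7 and C3 close a ring of four atoms at the transition state.

From this the forecaster reasoned that a hydrogen shift across so small a ring would have poor orbital overlap. It reasoned further that the carbon-carbon bond to be cut should be a strong one, and that the oxygen-containing ring could do little to take up negative charge. To the forecaster the receiving carbon was not especially basic, so the proton-like hydrogen was expected to find a reluctant partner. From these points the forecaster concluded that the barrier should be very high. The forecaster also judged the step to be costly in energy overall, and it reasoned that the transition state would therefore look like the products. The forecaster pictured C7-C3 stretched beyond the midpoint of its cleavage, and it thought that C3-H2 would be substantially made yet still longer than in the product. The saddle point was accordingly expected to lie late on the path.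

The geometry of the optimised saddle point comes first. For reference, the breaking carbon-carbon bond starts as C7-C3 at 1.51 Å at the reactant end of the path. In the four-membered arrangement the calculation finds C7-C3 at 1.96 Å at the transition state. On this distance, the forecast of 2.10 Å for C7-C3 is 0.14 Å longer than the calculated value and counts as a hit. The hydrogen in transit lies between its two partners: the optimised structure has N2-H2 at 1.33 Å, and toward the ring carbon it has C3-H2 at 1.37 Å. The forecast of 1.45 Å for C3-H2 is 0.08 Å longer than the calculated value and counts as a hit. The bond settles as C3-H2 at 1.10 Å at the product end of the path.

Next comes the energy needed to reach this structure. A word on convention: what follows is electronic energy at M06-2X/def2-TZVP on geometries from B3LYP-D3(BJ)/def2-SVP in the gas phase wherever nothing else is named, with each barrier counted from the minimum at the reactant end of the path. The computed climb amounts to a barrier of 90.6 kcal/mol in electronic energy above the minimum at the reactant end of the path at M06-2X/def2-TZVP//B3LYP-D3(BJ)/def2-SVP in the gas phase. As to its height, the blind forecast of 74.0 kcal/mol for the barrier in electronic energy above the minimum at the reactant end of the path at M06-2X/def2-TZVP//B3LYP-D3(BJ)/def2-SVP in the gas phase lies 16.6 kcal/mol under the calculated value.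

What remains is where on the path the saddle point stands, and lengths alone do not say that; bond orders are the measure used here. For the terms, by bond order is meant the Wiberg bond order in the IAO basis, by charge the IAO charge, at B3LYP-D3(BJ)/def2-SVP. Of the two breaking bonds, C7-C3 stands at 60% of its change in bond order at the transition state, and N2-H2 stands at 58% of its change in bond order. For the forming bond, C3-H2 stands at 38% of its change in bond order. The average is also available: the three forming and breaking bonds have made 52% of their change in bond order on average. The calculation assigns a synchronicity of 0.87 at the transition state, and along the path the bonds change in one stage. With regard to the position of the transition state, the blind forecast that the transition state would be late does not hold: the saddle point is central.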